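I start with what is drawn. `c1csc(/[CH:8]=[CH:6]/[CH:1]=[CH2:4])c1.FC[CH:7]=[O:3]>>FC[C@H:7]1[C@@H:8](c2cccs2)[CH:6]=[CH:1][CH2:4][O:3]1` The chain C8, C6, C1, C4 closes onto the aldehyde carbon C7 and its oxygen O3. C7 bears a fluoromethyl group. C8 bears a 2-thienyl ring. The partner member is `[CH2:8]=[CH:6][CH:1]=[CH2:4].FC[CH:7]=[O:3]>>FC[C@@H:7]1[CH2:8][CH:6]=[CH:1][CH2:4][O:3]1` Here C8 bears hydrogen, and nothing else differs. The change therefore sits on an atom that gains a bond. C8-C7 forms. C4-O3 forms. C6-C1 rises to a double bond. C7-O3 drops to a single bond. C8-C6 drops to a single bond. C1-C4 drops to a single bond. The product ring has six atoms.

What should the ring on C8 do? The forecaster reasoned that the diene would be the electron-rich partner and the aldehyde the electron-poor one. The forecaster thought the thienyl ring would lift the diene's occupied frontier orbital and bring the two partners' orbitals closer in energy. It expected the ring to attract the aldehyde as well. It expected some cost at the forming bond to C7, but it judged that the electronic gain would outweigh that cost. The forecaster concluded that the 2-thienyl member would have the lower barrier, and it guessed a definite size for the gap.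

Here the level is ωB97M-V/def2-TZVP//B3LYP-D3(BJ)/def2-SVP in the gas phase, energies are told in electronic energy and a barrier is measured from the separated molecules, save where something else is named. On the direction, the blind forecast that the 2-thienyl member would have the lower barrier does not hold: the barrier in electronic energy above the separated molecules at ωB97M-V/def2-TZVP//B3LYP-D3(BJ)/def2-SVP in the gas phase for the 2-thienyl member, 24.8 kcal/mol, is higher than that for the hydrogen member, 22.3 kcal/mol. The blind forecast of 2.0 kcal/mol for the gap by which the 2-thienyl member would lie below the other, both barriers taken in electronic energy above the separated molecules at ωB97M-V/def2-TZVP//B3LYP-D3(BJ)/def2-SVP in the gas phase, came out 4.5 kcal/mol too large. I take the two members side by side: in the calculation, the barrier in electronic energy above the separated molecules at ωB97M-V/def2-TZVP//B3LYP-D3(BJ)/def2-SVP in the gas phase of the 2-thienyl member lies 2.5 kcal/mol above that of the hydrogen member.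

Now each transition state. The charges are IAO charges and the bond orders are of Wiberg's kind, in the IAO basis, at B3LYP-D3(BJ)/def2-SVP. I begin at C8, where the change sits. The charge on C8 at the transition state of the 2-thienyl member, -0.15 e, is more positive than that at the transition state of the hydrogen member, -0.29 e. I look across to O3: the 2-thienyl member shows O3 with a charge of -0.43 e at the transition state of the 2-thienyl member, and the hydrogen member shows O3 with a charge of -0.45 e at the transition state of the hydrogen member.

I take the forming bonds C8-C7 and C4-O3. C4-O3 and C8-C7 are about equally far along at the transition state of the 2-thienyl member. How evenly do the bonds change? The synchronicity at the transition state of the 2-thienyl member, 0.99, is larger than that at the transition state of the hydrogen member, 0.86. I commit to the remaining quantities in one step: the two members are about the same in the mean share of their change in bond order that the two forming bonds have made, the charge on C4 and the charge on C7, all at the transition state. Where on the path do these saddle points stand? The transition state is central in both members.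

Where does the step end? The reaction energy in electronic energy between the separate, relaxed molecules of the two sides at ωB97M-V/def2-TZVP//B3LYP-D3(BJ)/def2-SVP in the gas phase for the 2-thienyl member, -26.9 kcal/mol, is higher than that for the hydrogen member, -29.8 kcal/mol. The calculation has one last pair of barriers: the barrier in electronic energy above the separated molecules at B3LYP-D3(BJ)/def2-SVP in the gas phase for the 2-thienyl member, 19.6 kcal/mol, is higher than that for the hydrogen member, 16.4 kcal/mol.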